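Which groups sit on and next to the reacting atoms in `C=C/[CH:7]=[N+:3](/C)[O-:5].C1[CH:2]=[CH:8]1>>C=C[C@@H:7]1[N:3](C)[O:5][C@H:8]2C[C@@H:2]12`?

The step drawn here, read from left to right, is a 1,3-dipolar cycloaddition of a nitrone to an alkene.

What does the nitrone `C=C/[CH:7]=[N+:3](/C)[O-:5]` bring? C7 carries one hydrogen and a vinyl group, and a double bond joins it to N3. N3 bears a methyl group and a formal positive charge. Its other neighbour, O5, bears a formal negative charge and nothing else. The chain C7, N3, O5 is the part of this molecule that reacts, and the vinyl group stands on its carbon end.

What does the alkene `C1[CH:2]=[CH:8]1` bring? This is cyclopropene, a ring of three carbon atoms. C2 and C8 are joined by the double bond and each carries one hydrogen. A methylene carbon links them to close the ring.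

Which bonds change? Two bonds form: C7-C2 joins the carbon end of the chain to one alkene carbon, and O5-C8 joins the oxygen end to the other. C7-N3 drops to a single bond, and C2-C8 drops to a single bond.

What shape has the transition state? It is endo, and at the saddle point the reacting atoms C7, C2, C8, O5 and N3 form a ring of five atoms.

What is new in the product `C=C[C@H:7]1[C@@H:2]2C[C@@H:8]2[O:5][N:3]1C`? A five-membered ring now shares one edge with the three-membered ring. C7 bears the vinyl group, one hydrogen, N3 and C2. N3 and O5 carry no formal charge.

Both barriers are electronic energies in the gas phase, counted from the separated molecules, on geometries from B3LYP-D3(BJ)/def2-SVP.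

+4.5 kcal/mol: by so much this step's barrier moves from B3LYP-D3(BJ)/def2-SVP, 5.5 kcal/mol, to B3LYP-D3(BJ)/def2-TZVP, 10.0 kcal/mol.

Eight of ten of the 299 steps of its class computed alike show a move between +4.3 kcal/mol and +6.6 kcal/mol, with a median of +5.5 kcal/mol: this step lies inside that span.

What to allow for on a next step of this class computed alike: 1.2 kcal/mol around the barrier at B3LYP-D3(BJ)/def2-SVP with the class's median added, as in eight of ten or more of these steps.

Tried on this step: 11.0 kcal/mol expected, 10.0 kcal/mol found at B3LYP-D3(BJ)/def2-TZVP: off by 1.0 kcal/mol, inside the allowance.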